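Let us begin with what the drawing gives us: a six-membered ring holding three nitrogens and a bromine, and an alkyne with one end capped by hydrogen. Here is the step on the board: `Br[c:6]1nc[cH:8][n:5][n:4]1.COc1ccc(C[C:1]#[CH:9])cc1>>COc1ccc(C[c:1]2[c:6](Br)nc[cH:8][cH:9]2)cc1.[N:5]#[N:4]`.

Bromine sits on C6, and C6 has N4 as a ring neighbour on one side and an unlabelled ring nitrogen on the other. C8 carries a hydrogen and has N5 as a ring neighbour. N4 and N5 are bonded to each other, so these two nitrogens form one edge of the ring, with C6 and C8 on either side of that edge. On the alkyne, C9 carries a hydrogen, and C1 carries a methylene group attached to a benzene ring with a methoxy group at the para position.

Across the arrow we count two bonds that form, C6-C1 and C8-C9, and two that break, C6-N4 and N5-C8. The new six-membered ring on the right keeps the bromine on C6 and has the methylene group on C1, with C1 bonded to C6 and C9 bonded to C8. N4 and N5 leave as dinitrogen, the second product.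

The step drawn here, read from left to right, is a Diels-Alder reaction of a triazine or pyridazine with an alkyne in which dinitrogen leaves in the same kinetic step. From the saddle point the path followed at this level leads down to the aromatic ring and dinitrogen and passes the bicyclic adduct's geometry without stopping at a minimum.

For the numbers that are coming, here the level is B3LYP-D3(BJ)/def2-SVP in the gas phase, energies are told in electronic energy and a barrier is measured from the complex of the two partners, save where something else is named. Alongside that, by bond order is meant the Wiberg bond order in the IAO basis, by charge the IAO charge.

Let us keep our eyes on C6 and C8 and on the four bonds around them. At 1% of the stretch of the path in which the bonds change, the electronic energy at B3LYP-D3(BJ)/def2-SVP in the gas phase is 20.8 kcal/mol above the complex of the two partners, with C6-C1 at 2.66 Å (bond order 0.07), C8-C9 at 2.39 Å (0.10), C6-N4 at 1.34 Å (1.39), N5-C8 at 1.34 Å (1.42).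

Where does the transition state lie? The transition state comes at 17% of the stretch of the path in which the bonds change. How high is it? We are looking at a 29.0 kcal/mol barrier at B3LYP-D3(BJ)/def2-SVP in the gas phase, in electronic energy, above the complex of the two partners. Beside it stands a 31.8 kcal/mol barrier at ωB97M-V/def2-TZVP//B3LYP-D3(BJ)/def2-SVP in the gas phase, in electronic energy, above the complex of the two partners.

How far have the bond changes come at that transition state? Judged by how far the bond changes have come at the transition state, 20% on average (under 40% early, over 60% late), the transition state is early; the per cent of the stretch says where it lies on the way, which is another measure. And between C6-N4 and C8-C9, which has moved on further at that point? At the transition state, C6-N4 is less advanced than C8-C9.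

Do the four bonds change together or one after the other? Along the path C6-C1 changes before C6-N4, and along the path N5-C8 lags behind C8-C9. What about the two ring bonds that break? Along the path C6-N4 and N5-C8 change together. How far along the stretch do we have to go for those two? C6-N4 has made half of its change by 66% of the stretch of the path in which the bonds change, and N5-C8 has made half of its change by 66% of that stretch. The path runs in two stages through a single transition state, with no minimum between them.

Back to N4 and N5, then, and to the ring bonds that tie them to C6 and C8, with C1 and C9 in view as well. At 75% of the stretch of the path in which the bonds change, the electronic energy at B3LYP-D3(BJ)/def2-SVP in the gas phase is 23.7 kcal/mol below the complex of the two partners, with C6-C1 at 1.48 Å (bond order 1.10), C8-C9 at 1.46 Å (1.15), C6-N4 at 1.84 Å (0.50), N5-C8 at 1.81 Å (0.53). The path goes on beyond the point at 75% of that stretch: the energy there is still 73.7 kcal/mol above the minimum at the product end of the path. The calculation gives a -97.4 kcal/mol reaction energy at B3LYP-D3(BJ)/def2-SVP in the gas phase, in electronic energy, between the minima at the two ends of the path.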